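The question is how high the barrier of the step `n1c(Nc2ccc(cc2)C(C)C)n[c:8]([Cl:4])nc1S[C@@H](C(=O)OC)c1cccc2c1cccc2.[NH:5]1CCCC1>>c12c(cccc1[C@H](C(=O)OC)Sc1n[c:8]([NH+:5]3CCCC3)nc(n1)Nc1ccc(C(C)C)cc1)cccc2.[Cl-:4]` stands and how long C8-N5 and C8-Cl4 are at its transition state.

The forecaster thought that this step would have to separate charge, and that this would make it costly. An addition intermediate with a positive ammonium nitrogen and a negative ring would be poorly stabilised. Attack of N5 on C8 and loss of chloride should therefore be coupled in a single concerted passage, with no real intermediate. Negative charge should flow onto the ring nitrogens during the attack. The forecaster expected the hydrogen on N5 to lean toward the departing chlorine. It expected this contact to give the main relief. The forecaster reasoned that the arylamino group and the thioether sulfur would both donate electrons into the ring. That donation should make C8 less electrophilic and raise the barrier somewhat.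

The forecaster pictured a fairly advanced transition state. The new bond from C8 to N5 should be substantially formed, but it should remain longer than a normal single bond to an ammonium nitrogen. The forecaster reasoned that charge separation and chloride loss would develop together. The bond from C8 to Cl4 should be stretched well beyond its normal length.

The step is an attack by a neutral amine on a chlorine-bearing heteroaryl carbon.

In the drawn reactants C8 bears Cl4 and N5 is the neutral nitrogen of the pyrrolidine. In the drawn products N5 is bonded to C8 and carries a positive charge, and Cl4 stands apart as chloride. C8-N5 forms and C8-Cl4 breaks.

The origin of the structures and energies is a neural network potential named OrbMol v2. Throughout, gas-phase free energy (298 K and 1 atm, low modes after Grimme) is meant, measured from the complex of both partners, unless noted.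

For the overall step the computation finds a reaction energy of 7.6 kcal/mol from one end of the path to the other, with the products still together as an ion pair. The height of the step comes out as a barrier of 19.6 kcal/mol; the blind guess of 30.0 kcal/mol for the barrier lies 10.4 kcal/mol over the calculated value. One starting conformer underlies the barrier.

Now the two changing bonds. Charges and Wiberg bond orders stem from GFN2-xTB. The computed structure shows C8-N5 with a bond order of 0.40 at the transition state and C8-Cl4 with a bond order of 0.93.

The new bond comes with C8-N5 at 1.48 Å at the product end of the path. Next comes a C8-N5 distance of 1.94 Å at the transition state; the guess of 1.70 Å for C8-N5 is 0.24 Å shorter than the calculated value.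

The bond to chlorine has a C8-Cl4 length of 1.73 Å at the path's start. Beside it stands a C8-Cl4 distance of 1.78 Å at the saddle point; the forecast of 2.15 Å for C8-Cl4 is 0.37 Å longer than the calculated value. The potential aims to copy ωB97M-V with def2-TZVPD. A fit to DFT on like steps lowered the energy of the saddle point by three tenths of a kcal/mol.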